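Two bonds have to be made in `CC(=O)[N-:3][N+:8](C)=[CH2:4].C/[CH:5]=[CH:2]\OC(F)(F)F>>CC(=O)[N:3]1[N:8](C)[CH2:4][C@H:2](OC(F)(F)F)[C@@H:5]1C`: C4-C2 and N3-C5. Nothing is drawn as breaking outright, but C4-N8 drops to a single bond and C2-C5 drops to a single bond.

As drawn, from left to right, this step is a 1,3-dipolar cycloaddition of an azomethine imine to an alkene.

I read the left-hand molecule, `[CH2:4]=[N+:8](C)[N-:3]C(C)=O`, from the nitrogen end. N3 carries the acetyl group and a formal negative charge. Its neighbour N8 carries a methyl group and a formal positive charge, and N8 is double-bonded to C4, a methylene end. The other molecule, `C/[CH:5]=[CH:2]\OC(F)(F)F`, is an alkene: C5 bears a methyl group, C2 bears the trifluoromethoxy group through its oxygen, and the two substituents stand on the same side of the double bond as drawn.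

Now the connections. C4 ends up bound to C2, the carbon with the oxygen on it, and N3 ends up bound to C5, the carbon with the methyl group. The acetyl group stays on N3, the methyl group stays on N8, and the trifluoromethoxy group stays on C2. The product is a five-membered ring with two nitrogens side by side. C2 and C5 are stereocentres in the product as drawn. The transition state in this calculation has the exo shape.

Two conventions come next, ahead of any heights: unless something else is named, barriers are counted from the complex of the two partners and given in electronic energy, in the gas phase, at B3LYP-D3(BJ)/def2-SVP. Also, by bond order is meant the Wiberg bond order in the IAO basis, by charge the IAO charge.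

The atoms to watch are C4 and C2 on one side of the new ring, N3 and C5 on the other.

1% into the stretch of the path in which the bonds change, the electronic energy at B3LYP-D3(BJ)/def2-SVP in the gas phase stands at 6.3 kcal/mol above the complex of the two partners; C4-C2 is 2.80 Å long (bond order 0.05), N3-C5 is 2.69 Å long (0.05).

The path has a single stage.

Where does the transition state lie?

The transition state lies at 47% of the stretch of the path in which the bonds change.

Is it early or late?

Early or late is judged here by the bond orders: on average the two forming bonds have come 33% of their way at the transition state (early under 40%, late over 60%), which makes it early; the place on the way, in per cent of the stretch, is a second measure.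

How high does it stand for anyone planning to make this ring?

The calculation gives a 12.5 kcal/mol barrier above the complex of the two partners, in electronic energy at B3LYP-D3(BJ)/def2-SVP in the gas phase. Beside it stands a 15.6 kcal/mol barrier above the complex of the two partners, in electronic energy at ωB97M-V/def2-TZVP//B3LYP-D3(BJ)/def2-SVP in the gas phase.

Back to the same four atoms, C4, C2, N3 and C5.

100% into the stretch of the path in which the bonds change, the electronic energy at B3LYP-D3(BJ)/def2-SVP in the gas phase stands at 23.0 kcal/mol below the complex of the two partners; C4-C2 is 1.55 Å long (bond order 0.96), N3-C5 is 1.64 Å long (0.88).

The point at 100% of that stretch is not the path's end: its energy stands 13.6 kcal/mol above the minimum at the product end of the path. The step carries a reaction energy that comes to -36.6 kcal/mol between the minima at the two ends of the path, in electronic energy at B3LYP-D3(BJ)/def2-SVP in the gas phase.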